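The two partners are `C/[CH:2]=[CH:4]\N` and `C=[CH:1][NH2:9]`, and the product is `C=[CH:1][C@@H:4](N)[C@@H:2](C)[NH2:9]`. In the first partner, C2 and C4 are joined by a double bond; C2 carries a methyl group and C4 carries an amino group. In the second partner, C1 belongs to a vinyl group and bears the amino nitrogen N9. The drawn structures show what has to happen. C4-C1 forms, C2-N9 forms, and N9-C1 breaks, while C4-C2 drops to a single bond. The vinyl double bond next to C1 is drawn the same on both sides of the arrow. The reacting atoms C1, N9, C2 and C4 make up a ring of four atoms at the transition state.

From the structures alone, the forecaster reasoned that a single bond would have to swap partners with a double bond around this small ring. It thought that such an exchange should be thermally disfavoured. The forecaster argued that the amino groups would polarise both partners the unhelpful way, so that the new carbon-carbon bond would join the two less nucleophilic carbons. It reasoned that no charge-separated shortcut would be open, so a very costly climb was expected. For the sequence, the forecaster pictured the carbon-carbon contact as the organising motion, with C4-C1 expected to change before C2-N9. The nitrogen would then slide across in a second phase, so the forecaster expected a path with one transition state but two stages. The forecaster judged that no driving force would shift the transition state, so it should be central.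

Two conventions are needed to follow the path: unless something else is named, an energy here is an electronic energy at B3LYP-D3(BJ)/def2-SVP in the gas phase, and a barrier is counted from the complex of the two partners, and bond orders are Wiberg bond orders in the IAO basis and charges are IAO charges. The place to look on the reactant side is the pair of new contacts, set against the bond that N9 still has to C1: 25% into the stretch of the path in which the bonds change, the electronic energy at B3LYP-D3(BJ)/def2-SVP in the gas phase stands at 48.6 kcal/mol above the complex of the two partners; C4-C1 is 2.15 Å long (bond order 0.19), C2-N9 is 2.24 Å long (0.10), N9-C1 is 1.45 Å long (1.01). What is the position of the saddle point on this stretch? The transition state lies at 49% of the stretch of the path in which the bonds change. On that position, the blind forecast that the transition state would be central holds: judged by how far the bond changes have come, the transition state is central. The height of the climb comes out as a barrier of 67.1 kcal/mol in electronic energy above the complex of the two partners at B3LYP-D3(BJ)/def2-SVP in the gas phase. A single-point energy on the same geometry gives a barrier of 68.6 kcal/mol in electronic energy above the complex of the two partners at ωB97M-V/def2-TZVP//B3LYP-D3(BJ)/def2-SVP in the gas phase. The blind forecast of 62.0 kcal/mol for the barrier in electronic energy above the complex of the two partners at B3LYP-D3(BJ)/def2-SVP in the gas phase lies 5.1 kcal/mol under the calculated value.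

In what sequence do the bonds change? The calculation finds that along the path N9-C1 lags behind C4-C1, and likewise along the path N9-C1 lags behind C2-N9. Between the two new bonds themselves, the blind forecast that C4-C1 would change before C2-N9 along the path has the numbers leaning in its favour: on the reactant side they put C4-C1 ahead, though not by enough on every measure for a firm call. Concerning the overall form of the path, the forecast that the path would run in two stages does not hold: the path has a single stage. What remains to inspect is the product end, where the nitrogen has its new carbon neighbour and the old contact to C1 is the one to watch: 99% into the stretch of the path in which the bonds change, the electronic energy at B3LYP-D3(BJ)/def2-SVP in the gas phase stands at 20.4 kcal/mol above the complex of the two partners; C4-C1 is 1.55 Å long (bond order 0.99), C2-N9 is 1.46 Å long (1.00), N9-C1 is 2.12 Å long (0.13).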